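In `C/[N+:1]([CH2-:4])=[CH:9]\C#N.FC(F)(F)C(F)(F)[CH:5]=[CH2:8]>>C[N:1]1[CH2:4][C@@H:5](C(F)(F)C(F)(F)F)[CH2:8][C@H:9]1C#N`, the bonds to be made are C9-C8 and C4-C5, and no bond breaks outright. As drawn, from left to right, this step is a 1,3-dipolar cycloaddition of an azomethine ylide to an alkene. The left side holds two molecules. The ylide, `[CH2-:4]/[N+:1](C)=[CH:9]/C#N`, carries two formal charges: the positive one on N1, which also bears a methyl group, and the negative one on C4, a methylene end with only hydrogens beside its link to N1. Its other reacting carbon, C9, bears one hydrogen and the cyano group, and a double bond joins it to N1 as drawn. The alkene, `[CH2:8]=[CH:5]C(F)(F)C(F)(F)F`, has C5 and C8 as its two double-bonded carbons. C8 is the bare methylene end, and C5 bears one hydrogen and the pentafluoroethyl group. The pairing of the ends is read from the labels: the methylene end C4 joins the substituted alkene carbon C5, and the cyano-bearing C9 joins the bare end C8. C8-C5 drops to a single bond. The double bond of the ylide also appears as a single bond on the right side, and both formal charges are absent there. That side holds one neutral molecule, `C[N:1]1[CH2:4][C@@H:5](C(F)(F)C(F)(F)F)[CH2:8][C@H:9]1C#N`, a pyrrolidine with a ring of five atoms. Two stereocentres are drawn in it, at C5 and at C9, each with its configuration given in the structure.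

Both reaction energies are taken between the separate, relaxed molecules of the two sides, the reactant side's energy being taken off the product side's; throughout this class two molecules become one; the level is B3LYP-D3(BJ)/def2-SVP in the gas phase, for geometries and harmonic frequencies too; each species counts as an ideal gas at 1 atm, 298.15 K. This step's reaction energy: -60.9 kcal/mol in electronic energy, -41.5 kcal/mol in free energy; the correction is +19.4 kcal/mol. The entropy term alone comes to +15.3 kcal/mol: the product is one molecule where two moved and turned freely, and that motion is now vibration; the remaining +4.1 kcal/mol of the correction comes from zero-point energy and thermal enthalpy. For the 22,021 computed steps of whatever class in which two molecules become one, the largest with 28 non-hydrogen atoms, the median correction is +18.1 kcal/mol, four in five from +16.1 kcal/mol to +19.7 kcal/mol; so a step of no known class is estimated by its electronic reaction energy plus 18.1 kcal/mol, with 2.0 kcal/mol as the margin. The margin is too narrow for some kinds of joining, though, whose correction is only about 15 kcal/mol. In this class by itself 449 steps are counted: a median correction of +18.7 kcal/mol, with four in five from +17.6 kcal/mol to +19.7 kcal/mol; this step's own correction lies inside that range. With the class known, add 18.7 kcal/mol to a further step's electronic reaction energy to get the one in free energy, with a margin of 1.1 kcal/mol (how far that range reaches from its median); neither margin says how accurate a reaction energy is at this level: each measures the spread of the correction. On this step the coarser rule gives -42.8 kcal/mol against -41.5 kcal/mol computed: 1.3 kcal/mol apart, inside the coarser rule's margin of 2.0 kcal/mol. With the class known, -60.9 kcal/mol plus 18.7 kcal/mol comes to -42.2 kcal/mol, which leaves 0.7 kcal/mol to the computed -41.5 kcal/mol, inside the class's margin of 1.1 kcal/mol; the nearer estimate is the class's.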